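Formyl member: `C[Si](C)(C)[N:4]=[N+:5]=[N-:8].O=C[CH:6]=[CH2:3]>>C[Si](C)(C)[N:4]1[N:5]=[N:8][C@H:6](C=O)[CH2:3]1`. Methoxymethyl member: `C[Si](C)(C)[N:4]=[N+:5]=[N-:8].COC[CH:6]=[CH2:3]>>COC[C@H:6]1[N:8]=[N:5][N:4]([Si](C)(C)C)[CH2:3]1`. One class holds both reactions shown: taken from left to right as drawn, either one is a 1,3-dipolar cycloaddition of an azide to an alkene.

One change separates the two drawings: C6 carries a formyl group in the formyl member and a methoxymethyl group in the methoxymethyl member. Left-hand side, both members: two separate molecules. One is trimethylsilyl azide, with the silicon on N4, then N5 in the middle and N8 at the end of the chain, a plus charge on N5 and a minus charge on N8. The other is the alkene, with C3 a terminal methylene double-bonded to C6. Right-hand side, both members: one neutral molecule, with a five-membered ring of N4, N5, N8, C6 and C3. New bonds there: N4-C3 and N8-C6. N4-N5 drops to a single bond, and C3-C6 drops to a single bond. The formal charges on N5 and N8 are gone. Note to self on the group's place: on the left it sits on C6, an alkene carbon; on the right it sits on C6 again, now a ring carbon bonded to N8 and C3. On both sides it is directly on an atom whose bonds change.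

What is compared throughout is the electronic reaction energy in the gas phase; which member has the lower, that is the more negative, reaction energy is said only for differences above 1.0 kcal/mol; right-hand side less left-hand side, taken between the separate, relaxed molecules of the two sides: that is either member's reaction energy; the same structures, those optimised at B3LYP-D3(BJ)/def2-SVP, are used at both levels. Taken at B3LYP/def2-SVP, the reaction energy is -12.1 kcal/mol in the formyl member's case and -14.7 kcal/mol in the methoxymethyl member's, so that the methoxymethyl member lies 2.6 kcal/mol lower. The reaction energies at B3LYP-D3(BJ)/def2-SVP are -18.5 kcal/mol (the formyl member) and -23.6 kcal/mol (the methoxymethyl member), so that the methoxymethyl member lies 5.1 kcal/mol lower. The methoxymethyl member's reaction energy less the formyl member's equals the energy of an exchange on paper, in which the methoxymethyl member's reaction runs forwards and the formyl member's backwards. The formyl member's reaction energy shifts by -6.4 kcal/mol between B3LYP/def2-SVP and B3LYP-D3(BJ)/def2-SVP; the methoxymethyl member's shifts by -8.9 kcal/mol; the difference reads -2.6 kcal/mol at B3LYP/def2-SVP and -5.1 kcal/mol at B3LYP-D3(BJ)/def2-SVP and so changes by 2.5 kcal/mol. The count for this class covers 490 pairs built from 505 reactions: this change of level shifts a reaction energy by 7.2 kcal/mol and the difference within a pair by 0.7 kcal/mol, median sizes; in eight pairs out of ten the difference changes by at most 1.2 kcal/mol; a lower member is named at B3LYP/def2-SVP in 353 pairs; at B3LYP-D3(BJ)/def2-SVP that member stays lower in 310, gives way in none, and the call is too close in 43; this pair is part of that count. If the pair is a new one of this class, no correction is applied: the difference at B3LYP/def2-SVP is taken over at B3LYP-D3(BJ)/def2-SVP, and eight times out of ten that misses by 1.2 kcal/mol or less; in 310 of the 353 ranked pairs the lower member stays the same; single reaction energies are shifted at least twice as much, 7.2 kcal/mol against 0.7 kcal/mol in the median; the 1.2 kcal/mol reflects how the differences scatter, not how accurate either level is. In this pair the difference changes by 2.5 kcal/mol, outside the rule's 1.2 kcal/mol; the methoxymethyl member stays the lower member, at B3LYP/def2-SVP and at B3LYP-D3(BJ)/def2-SVP.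

How often such an estimate holds was counted on some computed cases of the class; for further cases it may hold less often.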